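Start with the groups in the drawn reaction, `[CH:1]#[N+:2][S-:7].FC(F)(F)[N:3]=[CH2:9]>>FC(F)(F)[N:3]1[CH:1]=[N:2][S:7][CH2:9]1`. A trifluoromethyl group sits on N3, and C9, joined to N3 by a double bond, is a methylene end. C1 carries one hydrogen and a triple bond to N2. N2 bears a formal positive charge and is joined to S7, which bears a formal negative charge. Partner A is `[CH:1]#[N+:2][S-:7]`, which bears C1, N2 and S7, and partner B is `[CH2:9]=[N:3]C(F)(F)F`, which bears N3 and C9.

As drawn, from left to right, this step is a 1,3-dipolar cycloaddition of a nitrile sulfide to an imine.

What has to change? Two bonds form, C1-N3 and S7-C9. C1-N2, triple on the left, is drawn double on the right, and N3-C9 drops to a single bond. The product is a five-membered ring.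

Does an intermediate stand between the two ends, or does one saddle point carry the whole change? In the calculation, the path runs in one stage.

How close have the reacting atoms come at that saddle point? The optimised structure has 2.15 Å for C1-N3 and 2.64 Å for S7-C9 at the transition state. The product end of the path has C1-N3 measuring 1.40 Å at the product end of the path and S7-C9 measuring 1.86 Å.

How far has each new bond come in terms of electrons shared? For this question, the bond orders are of Wiberg's kind, in the IAO basis and the charges are IAO charges, at B3LYP-D3(BJ)/def2-SVP. C1-N3 has covered 24% of the way to its product bond order at the transition state, and S7-C9 has covered 29% of the way to its product bond order. At the transition state, S7-C9 and C1-N3 are about equally far along.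

Where between the two ends does this structure lie? The saddle point is early.

Which partner gives electrons as the two bonds form? Of the two orbital pairings, the gap from the HOMO of partner B to the LUMO of partner A at B3LYP-D3(BJ)/def2-SVP, 7.7 eV, is larger than the gap from the HOMO of partner A to the LUMO of partner B at B3LYP-D3(BJ)/def2-SVP, 4.6 eV. In the calculated structure, partner A has given up 0.09 e of charge at the transition state, and partner B has taken up 0.09 e of charge at the transition state.

How high is the climb to this point? The level is ωB97M-V/def2-TZVP//B3LYP-D3(BJ)/def2-SVP in the gas phase and the energies are given in enthalpy, unless something else is named; a barrier is counted from the complex of the two partners. The calculation gives a barrier in enthalpy above the complex of the two partners at ωB97M-V/def2-TZVP//B3LYP-D3(BJ)/def2-SVP in the gas phase that comes to 8.4 kcal/mol.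

And where does the step end? The five-membered ring lies at a reaction energy of -42.1 kcal/mol in enthalpy between the minima at the two ends of the path at ωB97M-V/def2-TZVP//B3LYP-D3(BJ)/def2-SVP in the gas phase.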